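The case discussed here starts from two molecules, an alkyne and a borane, at the reactant end of the path, and every bond that matters still stands there as drawn. The reaction to follow is `Clc1ccccc1C[C:4]#[CH:8].C1CO[BH:9]O1>>Clc1ccccc1C/[CH:4]=[CH:8]/[B:9]1OCCO1`. Reading the left side, C8 is the terminal carbon of the alkyne and still carries its own hydrogen, while C4, its partner in the triple bond, is attached to a methylene group. That methylene group leads to a benzene ring, and the chlorine stands on the ring carbon next to the one bearing the methylene group. In the borane, B9 is bonded to H9 and to two oxygens, and a two-carbon bridge links those oxygens. Reading the right side, B9 is bonded to C8, the former H9 is bonded to C4, and C8 and C4 are joined by a double bond, with the ring around B9 unchanged. Two bonds therefore form, C8-B9 and C4-H9, and one breaks, B9-H9.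

The step drawn here, read from left to right, is a hydroboration of an alkyne by a free monomeric borane, boron and hydrogen adding to one side over four centres.

The chlorine-bearing ring and the bridge of the borane stay as drawn on both sides, and the discussion can confine itself to the atoms C4, C8, B9 and H9. By bond order is meant the Wiberg bond order in the IAO basis, by charge the IAO charge. The path has a single stage.

Where along that path does the transition state lie? The transition state comes at 42% of the stretch of the path in which the bonds change. How far have the bond changes come at that point? Judged by how far the bond changes have come at the transition state, 34% on average (under 40% early, over 60% late), the transition state is early; the per cent of the stretch says where it lies on the way, which is another measure.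

Unless something else is named, barriers are counted from the complex of the two partners and given in electronic energy, in the gas phase, at B3LYP-D3(BJ)/def2-SVP. And how high does the transition state stand? The climb comes out as a barrier of 38.5 kcal/mol at B3LYP-D3(BJ)/def2-SVP in the gas phase, in electronic energy, above the complex of the two partners. Beside it stands a barrier of 38.1 kcal/mol at ωB97M-V/def2-TZVP//B3LYP-D3(BJ)/def2-SVP in the gas phase, in electronic energy, above the complex of the two partners.

The atom to watch next is H9, bonded to B9 on the left of the reaction and to C4 on the right. Once 51% of the stretch of the path in which the bonds change lies behind, the electronic energy at B3LYP-D3(BJ)/def2-SVP in the gas phase has come to 33.1 kcal/mol above the complex of the two partners; C8-B9 measures 1.65 Å (bond order 0.71), C4-H9 measures 1.42 Å (0.41), B9-H9 measures 1.34 Å (0.45). The same three bonds, C8-B9, C4-H9 and B9-H9, are the ones to read at the next point. Once 99% of that stretch lies behind, the energy has come to -11.3 kcal/mol; C8-B9 measures 1.53 Å (bond order 0.96), C4-H9 measures 1.11 Å (0.89), B9-H9 measures 1.98 Å (0.04).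

From the point at 99% of that stretch the energy has 34.2 kcal/mol yet to fall to the minimum at the product end of the path. The step comes with a reaction energy of -45.5 kcal/mol at B3LYP-D3(BJ)/def2-SVP in the gas phase, in electronic energy, between the minima at the two ends of the path.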